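The forecaster had the drawn structures, the list of bonds that change, the boat shape of the fold, the level and the medium. It had no computed number of any kind.

What do the structures show? The reactant is `Fc1cccc(/[CH:4]=[CH:8]\[CH2:6][O:5][CH:9]=[CH2:2])c1` and the product is `Fc1cccc([C@@H:4]([CH2:2][CH:9]=[O:5])[CH:8]=[CH2:6])c1`. C2 is the outer carbon of the vinyl group on O5. C4 is the alkene carbon that bears the fluorophenyl ring. C2-C4 forms and O5-C6 breaks. In the drawings C9-O5 rises to a double bond, and C6-C8 rises to a double bond. C2-C9 drops to a single bond, and C8-C4 drops to a single bond. The six reacting atoms C4, C8, C6, O5, C9 and C2 close into a ring at the saddle point, and nothing is added or removed.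

How did the forecaster reach its guesses? The forecaster reasoned that the aryl group is conjugated with the alkene in the reactant and that this conjugation would be lost once C4 becomes saturated. It thought that this loss would cost energy. The forecaster argued that the aryl group should also stabilise the three-carbon fragment at the saddle point, so that the two effects would partly cancel. The boat was expected to carry an eclipsing penalty on top of a typical barrier for this kind of shift. The fluorine atom was expected to count for next to nothing. With the aryl group helping the three-carbon fragment, the forecaster expected a rather long forming bond and a moderately stretched breaking bond. From these lengths it guessed a central place along the path.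

Where do the two bonds stand at the saddle point? For the new carbon-carbon bond, the optimised structure has a C2-C4 distance of 2.49 Å at the transition state, against a C2-C4 distance of 1.54 Å at the product end of the path. On this length, the blind forecast of 2.35 Å for C2-C4 at the transition state was 0.14 Å too short, which counts as a hit.

The carbon-oxygen bond starts from an O5-C6 distance of 1.42 Å at the reactant end of the path, and the saddle point shows an O5-C6 distance of 2.03 Å at the transition state. The forecast of 1.98 Å for O5-C6 was 0.05 Å too short, which counts as a hit.

How far has each bond come in terms of bond order? A word on definitions is needed: the charges are IAO charges and the bond orders are of Wiberg's kind, in the IAO basis, at B3LYP-D3(BJ)/def2-SVP. The calculation finds C2-C4 with a bond order of 0.27 at the transition state and O5-C6 with a bond order of 0.34. In terms of progress, C2-C4 stands at 27% of its change in bond order, and O5-C6 stands at 64% of its change in bond order. As for the sequence, along the path C2-C4 lags behind O5-C6. The four bonds of the ring that only change their order are C9-O5 with a bond order of 1.44 at the transition state, C6-C8 with a bond order of 1.46 and C2-C9 with a bond order of 1.51, and finally C8-C4 with a bond order of 1.45. The vibration that carries the molecule over the top has a single imaginary frequency of 381i cm-1, and of the stretching of the two forming and breaking bonds in the imaginary mode, O5-C6 makes up 57%.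

Where along the path does that put the saddle point? Computed over both bonds, on average the two forming and breaking bonds stand at 46% of their change in bond order at the transition state. Regarding the placement, the blind forecast that the transition state would be central holds: this is a central transition state.

How high is the barrier? The convention comes ahead of any energy: energies are given in electronic energy at B3LYP-D3(BJ)/def2-TZVP//B3LYP-D3(BJ)/def2-SVP in the gas phase, unless something else is named, and a barrier is counted from the minimum at the reactant end of the path. The path computed for this step runs through the boat saddle point, though the chair is lower in energy. Between the two ends, the rearrangement has a reaction energy of -13.0 kcal/mol in electronic energy between the minima at the two ends of the path at B3LYP-D3(BJ)/def2-TZVP//B3LYP-D3(BJ)/def2-SVP in the gas phase. The functionals differ on the climb: the barrier in electronic energy above the minimum at the reactant end of the path in the gas phase, always with the saddle point and the minima on both sides as optimised at B3LYP-D3(BJ)/def2-SVP, comes to 33.4 kcal/mol at B3LYP-D3(BJ)/def2-SVP, 41.2 kcal/mol at M06-2X/6-311+G(d,p), 42.1 kcal/mol at M06-2X/def2-TZVP, 36.0 kcal/mol at PBE0-D3(BJ)/def2-TZVP and 31.7 kcal/mol at B3LYP-D3(BJ)/def2-TZVP. The blind forecast of 28.0 kcal/mol for the barrier in electronic energy above the minimum at the reactant end of the path at B3LYP-D3(BJ)/def2-TZVP//B3LYP-D3(BJ)/def2-SVP in the gas phase was 3.7 kcal/mol too low.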